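`[CH:7]#[N+:6][S-:3].C[C:8](C)=[CH:4]C1CC1>>C[C:8]1(C)[S:3][N:6]=[CH:7][C@H:4]1C1CC1`

`C[C:7]#[N+:6][S-:3].C[C:8](C)=[CH:4]C1CC1>>C[C:7]1=[N:6][S:3][C:8](C)(C)[C@@H:4]1C1CC1`

One class holds both reactions shown: taken from left to right as drawn, either one is a 1,3-dipolar cycloaddition of a nitrile sulfide to an alkene.

Both members start from the same alkene, a double bond between C4 and C8 with two methyl groups on C8 and a cyclopropyl ring on C4. Its partner on the left-hand side is a nitrile sulfide: C7 is triple-bonded to N6, and N6 is bonded to S3, with a positive charge on N6 and a negative charge on S3. The right-hand side of each reaction holds one molecule with a five-membered ring. That ring reads S3, N6, C7, C4, C8 and closes back on S3. Two bonds form: C7-C4 and S3-C8. No bond is lost outright, but C4-C8 drops to a single bond, and the triple bond C7-N6 is a double bond in the ring. The charges on N6 and S3 are gone. The one group that differs sits on C7: a hydrogen in the hydrogen member, a methyl group in the methyl member. On the left-hand side it stands on the carbon end of the nitrile sulfide, with S3 at the other end. On the right-hand side it stands on the ring atom C7, now bonded to both N6 and C4. On either side, then, the group is directly on an atom whose bonds change.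

Gas phase and electronic energy are common to the four reaction energies; which member has the lower, that is the more negative, reaction energy is said only for differences above 1.0 kcal/mol; right-hand side less left-hand side, taken between the separate, relaxed molecules of the two sides: that is either member's reaction energy; structures are not part of the comparison: reactants and products are those optimised at B3LYP-D3(BJ)/def2-SVP for both levels.

For the reaction energy at B3LYP-D3(BJ)/def2-SVP the calculation returns -44.5 kcal/mol for the hydrogen member and -41.7 kcal/mol for the methyl member; the hydrogen member's reaction energy is the lower of the two, by 2.8 kcal/mol.

The hydrogen member has a reaction energy of -41.3 kcal/mol at B3LYP-D3(BJ)/def2-TZVP, the methyl member one of -38.0 kcal/mol; the two differ by 3.3 kcal/mol, with the hydrogen member the lower.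

The difference, the methyl member's reaction energy less the hydrogen member's, is what a formal exchange would cost or give: the methyl member's reaction forwards together with the hydrogen member's backwards.

The hydrogen member's reaction energy shifts by +3.2 kcal/mol between B3LYP-D3(BJ)/def2-SVP and B3LYP-D3(BJ)/def2-TZVP; the methyl member's shifts by +3.7 kcal/mol; the difference between the two changes by 0.5 kcal/mol, from +2.8 kcal/mol to +3.3 kcal/mol.

For this class the count runs over 1,131 pairs, which draw on 621 reactions: 0.5 kcal/mol is the median size of a difference's change, 3.6 kcal/mol that of a reaction energy's shift; in eight pairs out of ten the change is 1.1 kcal/mol or less; of 879 pairs with a lower member at B3LYP-D3(BJ)/def2-SVP, that member is still the lower at B3LYP-D3(BJ)/def2-TZVP in 820, the other one in none, and the call is too close in 59; this pair was itself counted.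

Looking ahead to the next pair of this class, take the difference at B3LYP-D3(BJ)/def2-TZVP to be its value at B3LYP-D3(BJ)/def2-SVP: within 1.1 kcal/mol of that value eight times out of ten; the lower member stays the lower in 820 of 879 pairs that can be ranked; the 0.5 kcal/mol of a difference compares with 3.6 kcal/mol for a reaction energy on its own: at least double; agreement between the two settings is counted; the accuracy of either level is a separate matter.

In this pair the difference changes by 0.5 kcal/mol, within the rule's 1.1 kcal/mol; the hydrogen member stays the lower member, at B3LYP-D3(BJ)/def2-SVP and at B3LYP-D3(BJ)/def2-TZVP.

How often such an estimate holds was counted on some computed cases of the class; for further cases it may hold less often.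

The reaction energies are better taken from ωB97M-V/def2-TZVP, which on the same geometries gives -52.2 kcal/mol for the hydrogen member and -49.5 kcal/mol for the methyl member.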